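In `Fc1ccccc1[N+:3]([CH-:9][CH:6]=[CH2:7])=[CH2:8]>>Fc1ccccc1[N:3]1[CH:9]=[CH:6][CH2:7][CH2:8]1`, the one bond to make is C8-C7, and the drawing shows no bond that has to break. The starting molecule is an open chain of five heavy atoms, running C8, N3, C9, C6, C7, with formal charges on two neighbours: N3 carries a plus and C9 a minus, and the molecule as a whole is neutral. C8 is a bare methylene end, double-bonded to N3. C9 carries one hydrogen and stands between N3 and C6. C6 and C7 make up a vinyl group on C9, with C7 as its methylene end. The third group on N3 is a benzene ring, bonded through one ring carbon, with fluorine on the ring carbon next door. In the one step drawn, C8-C7 forms and joins the two methylene ends of the chain, N3-C8 drops to a single bond, C6-C7 drops to a single bond, and C9-C6 rises to a double bond. The new ring in the product has five atoms, one nitrogen and four carbons. N3 is now neutral, C8 and C7 are ring methylene carbons, and C9 and C6 each bear one hydrogen on the ring double bond. A card (the numbers of one class's reactions, counted together) of this reaction's class rests on 35 reactions that we have computed ourselves; each is, as drawn, a 1,5-electrocyclisation of a C-vinyl azomethine ylide; without exception they start from an azomethine ylide with a CH2 end, a vinyl group as the only group on its other carbon and a carbon group other than methyl on nitrogen. Energies are electronic energies at ωB97M-V/def2-TZVP//B3LYP-D3(BJ)/def2-SVP in the gas phase; a barrier counts from the minimum at the reactant end of the path. The card's median barrier is 8.1 kcal/mol, and eight of ten of its barriers lie between 7.6 kcal/mol and 9.4 kcal/mol. How far the median of the others carries as an estimate, the members show: left out in turn and given it, they are missed by 0.8 kcal/mol on the mean; for 89% of them it lies within two kcal/mol. The card's estimate for this reaction, made without it, comes to 8.1 kcal/mol. The calculation on this reaction itself puts the barrier at 8.1 kcal/mol. This reaction's barrier falls inside the span of eight of ten of the card's barriers. Estimate and calculation agree to the tenth, where the card's mean error is 0.8 kcal/mol. At the saddle point, the card has C8-C7 between 2.46 Å and 2.52 Å in eight of ten reactions and estimates 2.49 Å; calculated: 2.50 Å.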